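`CS(=O)(=O)[C:8](C)=[CH2:9].C[C:3](=[O:7])[O:6][OH:5]>>CS(=O)(=O)[C@:8]1(C)[CH2:9][O:5]1.C[C:3]([OH:7])=[O:6]`

`C[C:8](C)=[CH2:9].C[C:3](=[O:7])[O:6][OH:5]>>C[C:8]1(C)[CH2:9][O:5]1.C[C:3]([OH:7])=[O:6]`

The pair shown is made of two reactions of a single class: each time, from left to right as drawn, an epoxidation of an alkene by a peracid (the Prilezhaev reaction).

Both reactions use the same peracid and give the same carboxylic acid, and the atoms whose bonds change carry the same labels in each. On the left-hand side of each reaction stand that peracid and an alkene with its double bond between C8 and C9. On the right-hand side stand an epoxide, whose ring holds C8, C9 and O5, and the acid. The right-hand side has three bonds that the left-hand side lacks: C9-O5, C8-O5 and H5-O7. O5-H5 and O5-O6 are gone. C9-C8 drops to a single bond, C3-O7 drops to a single bond, and O6-C3 rises to a double bond. The one group that is changed stands on C8, which also bears a methyl group in both reactions: the methylsulfonyl member has a methylsulfonyl group there, joined through sulfur, and the methyl member has a second methyl group. On the left-hand side that group sits on an alkene carbon, on the right-hand side on a ring carbon of the epoxide, and on both sides it is bonded directly to C8, one of the atoms whose bonds change.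

The four numbers rest on the structures optimised at B3LYP-D3(BJ)/def2-SVP; a reaction energy is, for both members, the difference between the separate, relaxed molecules of the two sides, left-hand side subtracted from right-hand side; only the level changes; the reaction energies stay electronic and in the gas phase; reaction energies are ranked with their signs, the more negative being the lower, and not ranked at 1.0 kcal/mol or less apart. The reaction energies at M06-2X/def2-TZVP are -52.9 kcal/mol (the methylsulfonyl member) and -54.2 kcal/mol (the methyl member); the two differ by 1.3 kcal/mol, with the methyl member the lower. At ωB97M-V/def2-TZVP the methylsulfonyl member shows a reaction energy of -49.7 kcal/mol, the methyl member one of -51.0 kcal/mol: the methyl member is lower in reaction energy by 1.3 kcal/mol. Subtracting the methylsulfonyl member's reaction energy from the methyl member's gives the energy of a formal exchange: the methyl member's reaction forwards, the methylsulfonyl member's backwards. The methylsulfonyl member's reaction energy shifts by +3.2 kcal/mol between M06-2X/def2-TZVP and ωB97M-V/def2-TZVP; the methyl member's shifts by +3.2 kcal/mol; the difference is -1.3 kcal/mol both times: unchanged to the tenth. The count for this class covers 756 pairs built from 492 reactions: a reaction energy shifts by 3.1 kcal/mol in the median, a difference by 0.2 kcal/mol (sizes only); eight in ten differences change by 0.4 kcal/mol at most; a lower member is named at M06-2X/def2-TZVP in 420 pairs; at ωB97M-V/def2-TZVP that member stays lower in 391, gives way in none, and the call is too close in 29; the pairs counted for the class include this pair. Looking ahead to the next pair of this class, the difference at ωB97M-V/def2-TZVP can be put equal to the one at M06-2X/def2-TZVP, a rule that is off by 0.4 kcal/mol or less eight times out of ten; in 391 of the 420 ranked pairs the lower member stays the same; a difference changes by 0.2 kcal/mol in the median, a reaction energy on its own shifts by 3.1 kcal/mol: at least twice as much; what is measured is the change of level, not the error of either level. The rule holds exactly here: the difference is the same to the tenth at both settings; the methyl member stays the lower member, at M06-2X/def2-TZVP and at ωB97M-V/def2-TZVP.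

How often such an estimate holds was counted on some computed cases of the class; for further cases it may hold less often.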